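For the step `CO[C:5]([O:1][CH2:6][C:2](OC(C)(C)C)=[CH2:4])=[S:9]>>CO[C:5](=[O:1])[S:9][CH2:4][C:2](OC(C)(C)C)=[CH2:6]`, which bonds change, and what margin does its class call for on a further step? S9-C4 has to be made and O1-C6 has to be broken.

The step drawn here, read from left to right, is a [3,3] rearrangement of an O-allylic thiono compound to the S-allylic thiolo compound, drawn as one step.

The reactant, `[CH2:4]=[C:2]([CH2:6][O:1][C:5](=[S:9])OC)OC(C)(C)C`, has a thiocarbonyl sulfur, S9, joined by a double bond to C5; C5 also carries a methoxy group through its oxygen and a single bond to O1. O1 is bonded onward to the methylene carbon C6, and C6 to C2. C2 carries no hydrogen: it bears a tert-butoxy group through that group's oxygen and is joined by a double bond to C4, a methylene end with two hydrogens. The product, `[CH2:6]=[C:2]([CH2:4][S:9][C:5](=[O:1])OC)OC(C)(C)C`, has a carbonyl oxygen, O1, on C5, and S9 links C5 to C4. C6 is the methylene end there, with two hydrogens. C5-O1 rises to a double bond and S9-C5 drops to a single bond. On the carbon side, C6-C2 rises to a double bond and C2-C4 drops to a single bond.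

The energies are electronic, in the gas phase; only the level of the energy changes: the geometries are those of B3LYP-D3(BJ)/def2-SVP; by reaction energy is meant the difference between the reactant and the product, each at its lowest located minimum. This step's reaction energy reads -17.3 kcal/mol at M06-2X/def2-TZVP and -18.8 kcal/mol at ωB97M-V/def2-TZVP: a shift of -1.5 kcal/mol. Among the 344 steps counted for this class, the median shift is -1.4 kcal/mol, with eight of ten between -1.8 kcal/mol and -1.1 kcal/mol; this step, one of those counted, lies inside that span. For a further step of this class, the reaction energy at ωB97M-V/def2-TZVP is estimated as the one at M06-2X/def2-TZVP less 1.4 kcal/mol; the margin is 0.4 kcal/mol, as far as that span reaches from the median; the margin is on the shift between the two levels alone, not on how accurate either level is. On this step: -17.3 kcal/mol less 1.4 kcal/mol gives -18.7 kcal/mol, against -18.8 kcal/mol at ωB97M-V/def2-TZVP; the difference, 0.1 kcal/mol, is inside the margin.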